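We write the step on the board: `c1(c(-c2ccc(CN)cc2)ccc(c1)N1C(O[C@H](C1)[C:3]([O-:8])=O)=O)F.C[CH2:2][Br:9]>>c1(N2C(O[C@H](C2)[C:3]([O:8][CH2:2]C)=O)=O)ccc(c(F)c1)-c1ccc(cc1)CN.[Br-:9]`. O8 is the oxygen with the formal negative charge, and it sits on C3. C3 also carries a doubly bonded oxygen and is attached to the stereocentre of a ring. That ring has five atoms. Its nitrogen carries a fluorinated aryl ring, and that aryl ring carries a second one with an aminomethyl group. C2 is the methylene carbon of the bromoethane, with a methyl group and Br9 on it. Between the two sides of the arrow, O8-C2 forms and C2-Br9 breaks.

The drawing shows a displacement of halide from an alkyl halide by a carboxylate.

How high is the saddle point between these two sides? And how many honest numbers can one saddle point carry? We need a convention before we write any of them down: gas-phase electronic energy is meant, counted from the isolated molecules, unless said otherwise. Both energies and geometries were taken from OrbMol v2, a neural network potential. On that convention our step carries a 5.4 kcal/mol barrier in electronic energy above the separated molecules. The path began from a single initial conformer.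

What becomes of this figure when we leave the bare electronic energy and go over to free energy? Treating low modes after Grimme means giving each vibration an entropy between that of a harmonic oscillator and that of a free rotor, the softer the vibration the closer to the rotor, while zero-point energy and enthalpy stay harmonic. In free energy (Grimme's treatment of low modes, 1 atm and 298 K), the barrier counted from the separate molecules is 13.6 kcal/mol higher than in electronic energy. The step then carries a 19.0 kcal/mol barrier in free energy above the isolated molecules.

Now the zero itself. Do we put it at the substrate and the bromoethane apart, or at the two held as a pair? With the pair as zero, the saddle point carries an 18.6 kcal/mol barrier in electronic energy above the partners' complex. Counting from the complex of both partners instead of the separated molecules puts 13.2 kcal/mol on the electronic barrier. The fourth number for this one saddle point is an 18.9 kcal/mol barrier in free energy above the complex of the two partners. The potential imitates ωB97M-V in def2-TZVPD.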